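What happens to the barrier of this step when the calculation changes, and what should I allow for on a next step of its class?

Begin with the groups on and beside the reacting atoms, in the reaction as drawn: `CC(C)O[C:7]1=[C:9](Cl)[CH2:6][S:5](=O)(=O)[CH2:1]1>>CC(C)O[C:7]([C:9](Cl)=[CH2:6])=[CH2:1].O=[S:5]=O`. C7 carries the oxygen of an isopropoxy group, and C9 carries a chlorine atom. S5 carries two oxygen atoms, each joined to it by a double bond. C1 and C6 are methylene carbons, each with two hydrogens. The step drawn here, read from left to right, is a cheletropic loss of sulfur dioxide from a 3-sulfolene to a diene.

The reactant is a single molecule, and its ring has five atoms: C7, C9, C6, S5 and C1. Going round that ring, S5 stands between the two methylene carbons, C1 is joined to C7, and C6 is joined to C9. C7 and C9 share the one carbon-carbon double bond of the ring, and the isopropoxy group and the chlorine atom sit on these two neighbouring carbons.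

Two bonds break, C6-S5 and C1-S5, and both belong to the same sulfur atom. S5 departs with its two oxygen atoms as sulfur dioxide, `O=S=O`, and the ring is gone. In the same step, C6-C9 rises to a double bond, C7-C1 rises to a double bond, and C9-C7 drops to a single bond. The other product is the open-chain diene `[CH2:6]=[C:9](Cl)[C:7](=[CH2:1])OC(C)C`, with C1 and C6 as its two methylene ends. The carbon-oxygen bond at C7 and the carbon-chlorine bond at C9 stay as drawn.

Barriers from the reactant at its lowest located minimum, in electronic energy, in the gas phase, on geometries optimised at B3LYP-D3(BJ)/def2-SVP. From B3LYP-D3(BJ)/def2-SVP to B3LYP-D3(BJ)/def2-TZVP this step's barrier goes from 18.2 kcal/mol to 23.6 kcal/mol: by +5.4 kcal/mol. The class's own record, 477 steps computed alike: a median move of +5.2 kcal/mol, eight of ten from +3.7 kcal/mol to +6.3 kcal/mol: this step lies inside that span. In eight of ten or more of these steps the class's median, added to the barrier at B3LYP-D3(BJ)/def2-SVP, gave the barrier at B3LYP-D3(BJ)/def2-TZVP to within 1.5 kcal/mol: on a next step of the class computed alike allow for that much. On this step itself 18.2 kcal/mol with the median added gives 23.4 kcal/mol, 0.2 kcal/mol from the 23.6 kcal/mol at B3LYP-D3(BJ)/def2-TZVP: within that allowance. This step's barrier is better taken from ωB97M-V/def2-TZVP, which on the same geometries gives 32.4 kcal/mol.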